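The bonds that have to be made and broken stand in the labelled reaction `N#C[C@H:3]1[C:9](=O)[CH:8]=[C:5]1F>>N#C/[CH:3]=[C:5](\F)[CH:8]=[C:9]=O`. C9-C3 breaks, and no bond forms. C9-C8 rises to a double bond, C5-C3 rises to a double bond, and C8-C5 drops to a single bond.

What is the starting structure? It is a cyclobutenone, a four-membered ring of carbons. C9 is the carbonyl carbon, C8 bears one hydrogen, C5 bears the fluorine, and C3 bears one hydrogen and the cyano group. As drawn, C8-C5 is the double bond of the ring, and C3 is its stereocentre, joined to the carbonyl carbon on one side and to the fluorinated carbon on the other.

Which bond of the ring is cut? It is C9-C3, the bond between the carbonyl carbon and the carbon with the cyano group. With that bond broken, the ring is an open chain in which the carbons run C3, C5, C8, C9, with the cyano group at one end and the oxygen at the other.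

What does the open chain look like? C9 holds its oxygen by a double bond, and C9-C8 beside it completes a ketene end. C5-C3 is the second carbon-carbon double bond of the chain, and C8-C5 is the single bond between the two. C5 keeps its fluorine, and C3 keeps its hydrogen and cyano group. As drawn, the cyano group and the fluorine stand cis across C5-C3, and C3 is no longer a stereocentre.

How do the double bonds count up? The reactant has two, at C8-C5 and at the carbonyl. The product has three, at C5-C3, at C9-C8 and at the carbonyl. The changes at all four bonds happen in the same step, across one saddle point.

Each number in a solvent rests on single points at the gas-phase geometries, in electronic energy at B3LYP-D3(BJ)/def2-SVP, and is set against the gas phase; the barrier is counted from the minimum at the reactant end of the path; up to 0.5 kcal/mol counts as about the same.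

The calculation finds a barrier of 14.6 kcal/mol in the gas phase for this ring opening.

In the conductor-like model acetonitrile raises the barrier by 0.4 kcal/mol and toluene raises it by 0.3 kcal/mol: both count as about the same as in the gas phase.

In SMD acetonitrile raises the barrier by 1.1 kcal/mol and toluene raises it by 0.9 kcal/mol.

For acetonitrile SMD leaves the barrier 0.7 kcal/mol above the conductor-like model's, the larger of the two gaps between the models.

Charges are IAO charges.

The labelled atoms are C3 with the cyano group, C5 with the fluorine, C8 with its hydrogen and the carbonyl carbon C9, the carbons of the ring in the reactant as drawn: C9-C3 breaks, C9-C8 and C5-C3 rise to double bonds, and C8-C5 drops to a single bond.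

At the transition state the labelled atoms bear 0.22 e more charge, signs aside, than at the reactant end of the path.

In every 100 steps computed alike whose labelled atoms bear over 0.10 e more charge, signs aside, at the transition state, acetonitrile in the conductor-like model lowers the barrier in 64, raises it in 15 and leaves it about the same in 21: this step belongs to the 21 with about the same barrier; in SMD acetonitrile raises this step's barrier.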